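Start with what is drawn. The reactant `C=[C:1]1[C:3](=O)[NH:8][CH:5]1C` is a ring of four atoms: C1, C3, N8 and C5. C1 carries a methylene group outside the ring, C3 carries the carbonyl oxygen, N8 bears a hydrogen, and C5 bears a methyl group and a hydrogen. The products are the imine `[H]/[N:8]=[CH:5]\C` and the cumulated ketene `C=[C:1]=[C:3]=O`. To get there the ring has to be cut across. C5-C1 breaks and N8-C3 breaks. The other pair of ring bonds stays: C5-N8 rises to a double bond in the imine, and C3-C1 rises to a double bond in the ketene. The reacting atoms form a ring of four atoms at the transition state.

What would one expect from the drawing alone? The forecaster reasoned that N8-C3 is an amide bond stiffened by the nitrogen lone pair leaning into the carbonyl, so it should resist stretching. It thought that C5-C1 would go more easily, on the mistaken premise that whatever character develops at C1 could spread over the outside methylene group (C1 is vinylic, so the orbital left there lies at right angles to that group's π bond). It reasoned also that the nitrogen lone pair could feed into C5 as that carbon becomes the imine carbon. The forecaster therefore expected C5-C1 to change before N8-C3. It pictured a path in two stages through one transition state, and it expected that transition state to be central. For the barrier, the forecaster argued that opening the small ring should ease the cost, while it thought that cutting an amide bond would be expensive and that the products would not be especially stable.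

Now along the computed path. Two conventions are needed: unless something else is named, an energy here is an electronic energy at B3LYP-D3(BJ)/def2-SVP in the gas phase, and a barrier is counted from the minimum at the reactant end of the path, and by bond order is meant the Wiberg bond order in the IAO basis.

The place to begin is the reactant end of the stretch, looking at the carbon-carbon bond and the amide bond side by side: at 1% of the stretch of the path in which the bonds change the electronic energy at B3LYP-D3(BJ)/def2-SVP in the gas phase is 33.9 kcal/mol above the minimum at the reactant end of the path, with C5-C1 at 1.84 Å (bond order 0.90), N8-C3 at 1.38 Å (1.13).

Next comes the question of where the top of the hill sits. The transition state lies at 49% of the stretch of the path in which the bonds change. On that location, the blind forecast that the transition state would be central holds: judged by how far the bond changes have come, the transition state is central. How do the two breaking bonds stand there? C5-C1 is further along than N8-C3 at the transition state. Each bond also has its own midpoint on the path: C5-C1 reaches half of its change at 39% of the stretch of the path in which the bonds change, and N8-C3 reaches half of its change at 58% of that stretch. As to the sequence, the blind forecast that C5-C1 would change before N8-C3 along the path has the numbers leaning its way: they put C5-C1 ahead, though not by enough on every measure for a firm call. The forecast that the path would run in two stages does not hold: the path has a single stage.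

At the product end the thing to check is how much contact remains between the two fragments: at 99% of the stretch of the path in which the bonds change the electronic energy at B3LYP-D3(BJ)/def2-SVP in the gas phase is 56.6 kcal/mol above the minimum at the reactant end of the path, with C5-C1 at 2.88 Å (bond order 0.01), N8-C3 at 2.21 Å (0.16).

That leaves the height of the hill. The path's own top corresponds to a barrier of 71.2 kcal/mol in electronic energy above the minimum at the reactant end of the path at B3LYP-D3(BJ)/def2-SVP in the gas phase. A single-point energy on the same geometries yields a barrier of 74.8 kcal/mol in electronic energy above the minimum at the reactant end of the path at ωB97M-V/def2-TZVP//B3LYP-D3(BJ)/def2-SVP in the gas phase. Concerning the height, the blind forecast of 40.0 kcal/mol for the barrier in electronic energy above the minimum at the reactant end of the path at B3LYP-D3(BJ)/def2-SVP in the gas phase lies 31.2 kcal/mol under the calculated value.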